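What happens in the step `C[C:9]1=[C:6](C(F)(F)F)[C:8](=[O:2])[C:10](=[O:4])[N:1]1C>>C/[C:9]([C:6](C(F)(F)F)=[C:8]=[O:2])=[N:1]\C.[C-:10]#[O+:4]`, and how high is its barrier?

Start with the ring in `C[C:9]1=[C:6](C(F)(F)F)[C:8](=[O:2])[C:10](=[O:4])[N:1]1C` and walk round it. It has five atoms: N1, C9, C6, C8 and C10. N1 carries a methyl group and is bonded to C9 and to C10. C9 carries a second methyl group and is joined to C6 by the ring's carbon-carbon double bond. C6 carries the trifluoromethyl group. C8 and C10 are neighbours, and both are carbonyl carbons: O2 is double-bonded to C8, and O4 is double-bonded to C10. The ring therefore holds two adjacent carbonyl groups, and C10 is the one bonded to nitrogen.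

Now turn to the products. One of them, `[C-:10]#[O+:4]`, is carbon monoxide: its carbon is C10 and its oxygen is O4. Carbon monoxide holds no other atom of the ring, so C10 has to part from both of its ring neighbours. Two bonds must therefore break, N1-C10 and C10-C8, and the ring opens.

What remains is `C/[N:1]=[C:9](\C)[C:6](=[C:8]=[O:2])C(F)(F)F`, an open chain, and its atoms can be followed one at a time. N1 keeps its methyl group and its bond to C9, and N1-C9 rises to a double bond, which makes an imine. C8 keeps O2 and its bond to C6, and C8-C6 rises to a double bond, which makes a ketene with C6, C8 and O2 in a row. C6-C9 drops to a single bond and now links the ketene carbon C6 to the imine carbon C9. The trifluoromethyl group stays on C6, and the methyl group stays on C9. Every bond that changes lies in the ring or in its two carbonyl groups. One ring becomes two molecules, and what remains to ask is the height of the barrier on that path.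

Each number in a solvent rests on single points at the gas-phase geometries, in electronic energy at B3LYP-D3(BJ)/def2-SVP, and is set against the gas phase; the barrier is counted from the minimum at the reactant end of the path; up to 0.5 kcal/mol counts as about the same. For this ring opening the calculation gives a barrier of 48.3 kcal/mol in the gas phase. In acetonitrile the conductor-like model raises the barrier by 7.3 kcal/mol and SMD raises it by 9.2 kcal/mol. In toluene the conductor-like model raises the barrier by 3.9 kcal/mol and SMD raises it by 5.5 kcal/mol. In the conductor-like model the barrier comes out 3.4 kcal/mol higher in acetonitrile than in toluene. Charges are IAO charges. The labelled atoms are the ring atoms N1, C9, C6, C8 and C10 and the carbonyl oxygens O2 and O4: at them N1-C10 breaks, C10-C8 breaks, N1-C9 rises to a double bond, C8-C6 rises to a double bond, C6-C9 drops to a single bond, C10-O4 rises to a triple bond, and C8-O2 is drawn double on both sides. Signs aside, the labelled atoms bear 0.17 e less charge at the transition state than at the reactant end of the path. Of every 100 steps computed alike whose labelled atoms bear over 0.10 e less charge, signs aside, at the transition state, acetonitrile in the conductor-like model lowers the barrier in 31, leaves it about the same in 38 and raises it in 31: this step is one of the 31 with the higher barrier; in SMD acetonitrile raises this step's barrier.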